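Let us put the step on the board: `CC(C)C[C:3](=O)[O:6]/[C:1](C)=[CH:7]\[C:5](C(F)(F)F)=[O:8]>>CC(C)C[C:3](=O)[O:8]/[C:5](C(F)(F)F)=[CH:7]\[C:1](C)=[O:6]`. C1 carries a methyl group and C5 carries a trifluoromethyl group. Between them sits C7, a carbon with one hydrogen. The acyl carbon C3 bears its carbonyl oxygen and an isobutyl chain, and it is bonded to O6 on the left of the arrow. O8 is the carbonyl oxygen on C5.

As drawn, from left to right, this step is a 1,5-shift of an acyl group between the two oxygens of an enol ester of a 1,3-dicarbonyl compound.

Reading the drawing, we see that the O8-C3 bond forms and the O6-C3 bond breaks. C1-O6 rises to a double bond, C5-C7 rises to a double bond, O8-C5 drops to a single bond and C7-C1 drops to a single bond.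

What height should we write for this? The forecaster pictured a concerted shift with C3 tetrahedral at the transition state. The forecaster argued that the trifluoromethyl group on C5 would make O8 a weak donor, so the attack on C3 should be sluggish. The forecaster expected little stabilization of enolate character at O6 because C1 bears just a methyl group. The forecaster concluded that both points would push the barrier up.

And the two sides? The forecaster reasoned that a carbonyl bonded directly to a trifluoromethyl group would be a poor, destabilized one. The forecaster expected the step to trade that carbonyl for an ordinary methyl ketone at C1. An enol ester would remain on both sides. That trade should make the step downhill.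

Now we need energies on the board. What follows is electronic energy at ωB97M-V/def2-TZVP on geometries from B3LYP-D3(BJ)/def2-SVP in the gas phase wherever nothing else is named, with each barrier counted from the reactant at its lowest located minimum.

For the saddle point the calculation gives a barrier in electronic energy above the reactant at its lowest located minimum at ωB97M-V/def2-TZVP//B3LYP-D3(BJ)/def2-SVP in the gas phase that comes to 16.0 kcal/mol. The blind forecast of 30.0 kcal/mol for the barrier in electronic energy above the reactant at its lowest located minimum at ωB97M-V/def2-TZVP//B3LYP-D3(BJ)/def2-SVP in the gas phase came out 14.0 kcal/mol too high.

Let us walk through the kinds of energy from there. Zero-point energy brings us to a barrier in electronic energy with zero-point energy above the reactant at its lowest located minimum at ωB97M-V/def2-TZVP//B3LYP-D3(BJ)/def2-SVP in the gas phase that comes to 15.5 kcal/mol. Next we write a barrier in enthalpy above the reactant at its lowest located minimum at ωB97M-V/def2-TZVP//B3LYP-D3(BJ)/def2-SVP in the gas phase that comes to 15.1 kcal/mol.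

The free energy of activation is the difference in free energy between the saddle point and the starting minimum, the quantity that enters the rate of a step.

Here we have a barrier in free energy (harmonic, 1 atm) above the reactant at its lowest located minimum at ωB97M-V/def2-TZVP//B3LYP-D3(BJ)/def2-SVP in the gas phase that comes to 16.9 kcal/mol. Treating the low modes differently, we arrive at a barrier in free energy (low modes after Grimme, 1 atm) above the reactant at its lowest located minimum at ωB97M-V/def2-TZVP//B3LYP-D3(BJ)/def2-SVP in the gas phase that comes to 16.4 kcal/mol. The standard state is our final switch, and in the harmonic treatment it gives a barrier in free energy (harmonic, 1 M) above the reactant at its lowest located minimum at ωB97M-V/def2-TZVP//B3LYP-D3(BJ)/def2-SVP in the gas phase that comes to 16.9 kcal/mol. With the low modes after Grimme, the same switch gives a barrier in free energy (low modes after Grimme, 1 M) above the reactant at its lowest located minimum at ωB97M-V/def2-TZVP//B3LYP-D3(BJ)/def2-SVP in the gas phase that comes to 16.4 kcal/mol.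

Where do we start the count? Back in electronic energy, the minimum at the reactant end of the path is a starting point of its own, and from it we read a barrier in electronic energy above the minimum at the reactant end of the path at ωB97M-V/def2-TZVP//B3LYP-D3(BJ)/def2-SVP in the gas phase that comes to 15.1 kcal/mol.

Where does the step lead? We have a reaction energy in electronic energy between the minima at the two ends of the path at ωB97M-V/def2-TZVP//B3LYP-D3(BJ)/def2-SVP in the gas phase that comes to -1.0 kcal/mol. We note a reaction energy in electronic energy between the minima at the two ends of the path at B3LYP-D3(BJ)/def2-SVP in the gas phase that comes to -0.5 kcal/mol. We record a reaction energy in electronic energy between the separate, relaxed molecules of the two sides at ωB97M-V/def2-TZVP//B3LYP-D3(BJ)/def2-SVP in the gas phase that comes to -0.1 kcal/mol. The blind forecast of -4.0 kcal/mol for the reaction energy in electronic energy between the separate, relaxed molecules of the two sides at ωB97M-V/def2-TZVP//B3LYP-D3(BJ)/def2-SVP in the gas phase came out 3.9 kcal/mol too low.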